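The forecaster's first thought on seeing the two structures was that a bromofuran and an aldehyde should be a reluctant pair. The step as drawn is `Br[c:4]1[cH:3][cH:9]o[cH:1]1.c1coc([CH:7]=[O:5])n1>>Br[C:4]1=[CH:3][C@H:9]2O[C@@H:1]1[O:5][C@H:7]2c1ncco1`. The step drawn here, read from left to right, is a hetero-Diels-Alder reaction of a diene with a heterodienophile. Partner A is `Br[c:4]1[cH:3][cH:9]o[cH:1]1`, which bears C1, C3, C4 and C9, and partner B is `[O:5]=[CH:7]c1ncco1`, which bears O5 and C7.

Start with what the drawing shows. In partner A the bromine stands on C4, and C1 and C9 flank the ring oxygen. In partner B the aldehyde carbon C7 is joined to a ring carbon that lies between the nitrogen and the oxygen of the oxazole ring. Two new bonds form, C9-C7 and C1-O5. In the drawn product C3-C4 rises to a double bond and C7-O5 drops to a single bond. The old ring oxygen ends up as a bridge between C1 and C9, and the oxazole ring stays on C7.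

The forecaster reasoned that the reaction would spend the special stabilization of the furan ring. It thought that an aldehyde would be a weak two-atom partner. The forecaster concluded that the barrier should reflect both handicaps. The forecaster reasoned that the oxazole ring would withdraw electron density from the carbonyl group and make C7 the electrophilic site. It expected the furan carbon C9 to attack C7. The bromine on C4 was thought to lower the donor ability of C1. The forecaster expected C9-C7 to be clearly advanced at the saddle point and C1-O5 to trail at a clearly longer distance. The forecaster assumed that a bond to a carbonyl oxygen would form late and that the oxygen lone pair would stay out of play until the ring closed. The forecaster reasoned that a weak driving force and good progress in C9-C7 should put the transition state centrally between reactants and product.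

Now the energy. Unless something else is named, barriers are counted from the separated molecules and given in electronic energy, in the gas phase, at ωB97M-V/def2-TZVP//B3LYP-D3(BJ)/def2-SVP.

The orbitals of the two partners come next. Partner A has the HOMO of partner A at -6.5 eV at B3LYP-D3(BJ)/def2-SVP and the LUMO of partner A at -0.2 eV at B3LYP-D3(BJ)/def2-SVP. Partner B has the HOMO of partner B at -7.6 eV at B3LYP-D3(BJ)/def2-SVP and the LUMO of partner B at -2.3 eV at B3LYP-D3(BJ)/def2-SVP. Set against each other across the two molecules, the gap from the HOMO of partner A to the LUMO of partner B at B3LYP-D3(BJ)/def2-SVP, 4.2 eV, is smaller than the gap from the HOMO of partner B to the LUMO of partner A at B3LYP-D3(BJ)/def2-SVP, 7.4 eV.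

Bending each partner into its shape at the saddle point has a price, and the electronic distortion energy of partner B at B3LYP-D3(BJ)/def2-SVP in the gas phase, 16.9 kcal/mol, is smaller than that of partner A, 29.7 kcal/mol. The 29.7 kcal/mol of electronic energy to distort partner A, the 16.9 kcal/mol of electronic energy to distort partner B and the electronic interaction energy of -24.8 kcal/mol between them add up to the barrier of 21.8 kcal/mol in electronic energy above the separated molecules at B3LYP-D3(BJ)/def2-SVP in the gas phase. The calculation puts the step at a 21.7 kcal/mol barrier at ωB97M-V/def2-TZVP//B3LYP-D3(BJ)/def2-SVP in the gas phase, in electronic energy, above the separated molecules. The blind forecast of 31.0 kcal/mol for the barrier in electronic energy above the separated molecules at ωB97M-V/def2-TZVP//B3LYP-D3(BJ)/def2-SVP in the gas phase turned out 9.3 kcal/mol too high. Between the two ends of the reaction stands a reaction energy of -0.6 kcal/mol at ωB97M-V/def2-TZVP//B3LYP-D3(BJ)/def2-SVP in the gas phase, in electronic energy, between the separate, relaxed molecules of the two sides.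

Next comes the geometry of the saddle point. Charges are IAO charges and bond orders are Wiberg bond orders in the IAO basis, at B3LYP-D3(BJ)/def2-SVP. The optimised structure has C9-C7 at 1.94 Å at the transition state, against C9-C7 at 1.58 Å at the product end of the path. The blind forecast of 2.05 Å for C9-C7 at the transition state turned out 0.11 Å too long, which counts as a hit. The carbon-oxygen bond shows C1-O5 at 1.90 Å, against C1-O5 at 1.44 Å at the product end of the path. The blind forecast of 2.38 Å for C1-O5 at the transition state turned out 0.48 Å too long.

Bond orders give a second view of the same structure, with a bond order of 0.54 for C9-C7 and a bond order of 0.43 for C1-O5. The carbon framework of partner A has a bond order of 1.58 for C3-C4, a bond order of 1.20 for C9-C3 and a bond order of 1.19 for C4-C1. The aldehyde group of partner B has a bond order of 1.33 for C7-O5.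

Charge also moves between the molecules. Partner A has given up 0.29 e of charge at the transition state, and partner B has taken up 0.29 e of charge at the transition state. At one reacting end the path opens with a charge of 0.01 e on C1 at the reactant end of the path, and the saddle point has a charge of 0.19 e on C1 at the transition state. At the other end of the new C1-O5 bond the path opens with a charge of -0.37 e on O5 at the reactant end of the path, and the saddle point has a charge of -0.45 e on O5 at the transition state.

How far have the new bonds come? C9-C7 has covered 59% of the way to its product bond order, and C1-O5 has covered 48% of the way to its product bond order. The two forming bonds have made 53% of their change in bond order on average. The pair shows a synchronicity of 0.89 at the transition state. Along the path the bonds change in one stage. The blind forecast that the transition state would be central holds: the saddle point is central.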